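`CO[C:5](=[S:6])[O:3][c:4]1ccc(C2OCCO2)cc1`

On the left-hand structure, C5 carries a methoxy group, a double bond to S6 and the oxygen O3, and O3 links C5 to the aromatic carbon C4. The far end of the benzene ring carries a five-membered ring holding two oxygens. The drawn change is `CO[C:5](=[S:6])[O:3][c:4]1ccc(C2OCCO2)cc1>>CO[C:5]([S:6][c:4]1ccc(C2OCCO2)cc1)=[O:3]`. As drawn, from left to right, this step is a 1,3 shift of an aryl group from oxygen to sulfur in O-aryl thiono compounds.

Comparing the two sides, C4-S6 forms and C4-O3 breaks. O3-C5 rises to a double bond, and C5-S6 drops to a single bond. The methoxy group and the five-membered ring stand on both sides as they were.

When a computational colleague hands me a barrier, I ask which barrier I am holding. How high is the pass for this aryl shift? How far does that number move with the kind of energy, with the method and with the surrounding medium?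

The ground rules come ahead of any number: here the level is ωB97M-V/def2-TZVP//B3LYP-D3(BJ)/def2-SVP in the gas phase, energies are told in electronic energy and a barrier is measured from the reactant at its lowest located minimum, save where something else is named. On that footing the step has a barrier of 45.6 kcal/mol at ωB97M-V/def2-TZVP//B3LYP-D3(BJ)/def2-SVP in the gas phase, in electronic energy, above the reactant at its lowest located minimum. The next rung of the ladder is a barrier of 43.9 kcal/mol at ωB97M-V/def2-TZVP//B3LYP-D3(BJ)/def2-SVP in the gas phase, in electronic energy with zero-point energy, above the reactant at its lowest located minimum. Enthalpy comes next, as a barrier of 43.8 kcal/mol at ωB97M-V/def2-TZVP//B3LYP-D3(BJ)/def2-SVP in the gas phase, in enthalpy, above the reactant at its lowest located minimum.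

The free energy of activation is the Gibbs energy gap between the saddle point and the reactant at a chosen temperature and standard state, with the thermal terms included. With every mode taken as harmonic, the step has a barrier of 45.3 kcal/mol at ωB97M-V/def2-TZVP//B3LYP-D3(BJ)/def2-SVP in the gas phase, in free energy (harmonic, 1 atm), above the reactant at its lowest located minimum. Giving the low modes their own treatment yields a barrier of 44.4 kcal/mol at ωB97M-V/def2-TZVP//B3LYP-D3(BJ)/def2-SVP in the gas phase, in free energy (low modes after Grimme, 1 atm), above the reactant at its lowest located minimum. The other standard state gives a barrier of 45.3 kcal/mol at ωB97M-V/def2-TZVP//B3LYP-D3(BJ)/def2-SVP in the gas phase, in free energy (harmonic, 1 M), above the reactant at its lowest located minimum. Combined with the low-mode treatment, it gives a barrier of 44.4 kcal/mol at ωB97M-V/def2-TZVP//B3LYP-D3(BJ)/def2-SVP in the gas phase, in free energy (low modes after Grimme, 1 M), above the reactant at its lowest located minimum.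

The method that built the geometries can walk the same ladder. For its first rung, at B3LYP-D3(BJ)/def2-SVP in the gas phase, electronic energy with zero-point energy in place of electronic energy lowers the barrier, counted from the reactant at its lowest located minimum, by 1.7 kcal/mol. On the next one, at B3LYP-D3(BJ)/def2-SVP in the gas phase, enthalpy in place of electronic energy lowers the barrier, counted from the reactant at its lowest located minimum, by 1.8 kcal/mol. Then comes the harmonic case: at B3LYP-D3(BJ)/def2-SVP in the gas phase, free energy (harmonic, 1 atm) in place of electronic energy moves the barrier, counted from the reactant at its lowest located minimum, by 0.3 kcal/mol: the two values count as about the same. With the low modes treated apart, at B3LYP-D3(BJ)/def2-SVP in the gas phase, free energy (low modes after Grimme, 1 atm) in place of electronic energy lowers the barrier, counted from the reactant at its lowest located minimum, by 1.2 kcal/mol.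

Now keep the geometries and swap the method. On the geometries optimised at B3LYP-D3(BJ)/def2-SVP, the saddle point's and those of the minima on both sides, the barrier in electronic energy above the reactant at its lowest located minimum in the gas phase comes to 44.1 kcal/mol at B3LYP-D3(BJ)/def2-SVP, 41.8 kcal/mol at B3LYP-D3(BJ)/def2-TZVP, 47.4 kcal/mol at M06-2X/6-311+G(d,p) and 45.6 kcal/mol at ωB97M-V/def2-TZVP. Taking the methods one at a time, set against B3LYP-D3(BJ)/def2-SVP, B3LYP-D3(BJ)/def2-TZVP//B3LYP-D3(BJ)/def2-SVP lowers the barrier, counted from the reactant at its lowest located minimum, by 2.3 kcal/mol; both barriers are in electronic energy in the gas phase. For the remaining comparison, set against B3LYP-D3(BJ)/def2-SVP, M06-2X/6-311+G(d,p)//B3LYP-D3(BJ)/def2-SVP raises the barrier, counted from the reactant at its lowest located minimum, by 3.3 kcal/mol; both barriers are in electronic energy in the gas phase.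

What does a surrounding medium do to the number? With one continuum treatment, the barrier, counted from the reactant at its lowest located minimum, moves by 0.1 kcal/mol on the way from the gas phase into a conductor-like polarizable continuum model of acetonitrile, at B3LYP-D3(BJ)/def2-SVP, in electronic energy: the two values count as about the same. With the other treatment of that solvent, the barrier, counted from the reactant at its lowest located minimum, moves by 0.1 kcal/mol on the way from the gas phase into the SMD (solvation model based on density) continuum model of acetonitrile, at B3LYP-D3(BJ)/def2-SVP, in electronic energy: the two values count as about the same. Turning to the second solvent, the barrier, counted from the reactant at its lowest located minimum, moves by 0.1 kcal/mol on the way from the gas phase into a conductor-like polarizable continuum model of toluene, at B3LYP-D3(BJ)/def2-SVP, in electronic energy: the two values count as about the same. Its other treatment completes the set: the barrier, counted from the reactant at its lowest located minimum, moves by 0.1 kcal/mol on the way from the gas phase into the SMD (solvation model based on density) continuum model of toluene, at B3LYP-D3(BJ)/def2-SVP, in electronic energy: the two values count as about the same.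

Where does the step lead? The shift shows a -16.8 kcal/mol reaction energy at B3LYP-D3(BJ)/def2-SVP in the gas phase, in electronic energy, between the minima at the two ends of the path. It also shows a -18.8 kcal/mol reaction energy at ωB97M-V/def2-TZVP//B3LYP-D3(BJ)/def2-SVP in the gas phase, in electronic energy, between the minima at the two ends of the path.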